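The question is how high the barrier of the step `CC(C)C/[N:7]=[CH:6]/[C:1](C)=[C:5](C)[CH3:4]>>CC(C)C[NH:7]/[CH:6]=[C:1](/C)[C:5](C)=[CH2:4]` stands and what its transition state looks like.

The forecaster reasoned that H4 would have to reach along the chain of heavy atoms, from C4 through C5, C1 and C6 to N7.

As drawn, from left to right, this step is a [1,5] sigmatropic shift of hydrogen from a methyl group, cis to the imine carbon and facing the lone pair of nitrogen, to the nitrogen of a 1-azadiene, giving a dienamine.

The drawing gives the connections. C4 is a methyl carbon on C5, C5 is double-bonded to C1, C1 is single-bonded to C6, and C6 is double-bonded to N7. As drawn, H4-C4 breaks and H4-N7 forms. In the same step C4-C5 rises to a double bond, C5-C1 drops to a single bond, C1-C6 rises to a double bond and C6-N7 drops to a single bond.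

The forecaster assumed no charge separation and no catalyst. It argued that the barrier would be set by the cost of bending the chain into a near-planar ring while H4 would sit roughly midway between C4 and N7. It also expected an extra cost for turning the reactant about C1-C6 to bring C4 and N7 together. Nitrogen should be a somewhat better acceptor of hydrogen than a carbon end, and the product should keep full conjugation. The forecaster concluded that the step should be close to thermoneutral, which would argue for a symmetric, central transition state. Both partial bonds should then be stretched by a comparable fraction. The forecaster reasoned that H4-N7 should be slightly shorter than H4-C4 at the transition state, since a nitrogen-hydrogen bond at rest would be shorter than a carbon-hydrogen bond. The nitrogen end should also bring the barrier somewhat below that of the all-carbon analogue.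

Now the calculation. For the energies, unless something else is named, barriers are counted from the reactant at its lowest located minimum and given in free energy (harmonic, 1 M), in the gas phase, at ωB97M-V/def2-TZVP//B3LYP-D3(BJ)/def2-SVP. The saddle point between the two minima carries a single imaginary frequency of 1805i cm-1.

How high does it stand? Level after level on the same structures (the saddle point and the minima on both sides, from B3LYP-D3(BJ)/def2-SVP), the barrier in free energy (harmonic, 1 M) above the reactant at its lowest located minimum in the gas phase reads 25.6 kcal/mol at B3LYP-D3(BJ)/def2-SVP, 29.1 kcal/mol at M06-2X/6-311+G(d,p), 25.8 kcal/mol at PBE0-D3(BJ)/def2-TZVP, 28.5 kcal/mol at ωB97X-D/6-311+G(d,p) and 29.9 kcal/mol at ωB97M-V/def2-TZVP. The blind forecast of 34.0 kcal/mol for the barrier in free energy (harmonic, 1 M) above the reactant at its lowest located minimum at ωB97M-V/def2-TZVP//B3LYP-D3(BJ)/def2-SVP in the gas phase turned out 4.1 kcal/mol too high. For the step as a whole, the calculation has a reaction energy that comes to 6.3 kcal/mol in free energy (harmonic, 1 M) between the reactant and the product, each at its lowest located minimum at ωB97M-V/def2-TZVP//B3LYP-D3(BJ)/def2-SVP in the gas phase.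

The geometry comes next, starting with the bond that forms. The optimised structures have H4-N7 at 1.02 Å at the product end of the path and H4-N7 at 1.33 Å at the transition state. The forecast of 1.32 Å for H4-N7 turned out 0.01 Å too short, which counts as a hit.

On the other side of the migrating atom, the optimised structures have H4-C4 at 1.10 Å at the reactant end of the path and H4-C4 at 1.38 Å at the transition state. The forecast of 1.40 Å for H4-C4 turned out 0.02 Å too long, which counts as a hit.

The remaining question is the position of the transition state, and for it the charges are IAO charges and the bond orders are of Wiberg's kind, in the IAO basis, at B3LYP-D3(BJ)/def2-SVP. The two bonds to the migrating atom show a bond order of 0.44 for H4-N7 at the transition state and a bond order of 0.45 for H4-C4. The chain has a bond order of 1.32 for C4-C5 and a bond order of 1.33 for C1-C6. Beside them stand a bond order of 1.41 for C5-C1 and a bond order of 1.53 for C6-N7. The migrating atom itself appears as H4 with a charge of 0.15 e at the reactant end of the path and H4 with a charge of 0.21 e at the transition state. The carbon it leaves appears as C4 with a charge of -0.39 e at the reactant end of the path and C4 with a charge of -0.46 e at the transition state. Along the path the bonds change in one stage. H4-N7 has made 49% of its change in bond order at the transition state, and H4-C4 has made 53% of its change in bond order. On average the two forming and breaking bonds stand at 51% of their change in bond order, with a synchronicity of 0.96 at the transition state. The blind forecast that the transition state would be central holds: the transition state is central.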